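Given `CN(C)C(=O)[CH2:1][CH2:5][N+:4](C)(C)[O-:9]>>CN(C)C(=O)[CH:1]=[CH2:5].C[N:4](C)[OH:9]`, which bonds have to be made and broken, what sits at the reacting atoms, and how high is the barrier of this step? The step drawn here, read from left to right, is a Cope elimination. One bond has to be made, H1-O9, and two have to be broken, H1-C1 and C5-N4, while C1-C5, a single bond in the reactant, rises to a double bond. The reactant `CN(C)C(=O)[CH2:1][CH2:5][N+:4](C)(C)[O-:9]` is an open chain with no ring. At one end stands the dimethylamide group, whose carbonyl carbon is bonded to C1. C1 is a methylene carbon: it bears H1, one further hydrogen, the carbonyl carbon and C5. C5 is a second methylene carbon, bonded to C1, to N4 and to two hydrogens. N4 carries a formal positive charge and four substituents: C5, two methyl groups and O9. O9 is bonded to N4 alone and carries a formal negative charge. H1 and O9 thus belong to one molecule, and the chain links C1 to O9 through C5 and N4. The dimethylamide group has no bond on the list of changes as drawn, and neither has the nitrogen-oxygen link. The products are two neutral molecules. In `[CH2:5]=[CH:1]C(=O)N(C)C`, the new double bond joins C1 and C5, with C1 bearing one hydrogen and the dimethylamide group, and C5 standing as a methylene end. In `C[N:4](C)[OH:9]`, N4 bears two methyl groups and O9, and O9 now bears the former H1. Barriers from the reactant at its lowest located minimum, in electronic energy, in the gas phase, on geometries optimised at B3LYP-D3(BJ)/def2-SVP. +0.3 kcal/mol: by so much this step's barrier moves from B3LYP/def2-SVP, 11.4 kcal/mol, to B3LYP-D3(BJ)/def2-SVP, 11.7 kcal/mol. For that change the class's median is +0.6 kcal/mol over 58 steps computed alike; eight of ten lie between -0.2 kcal/mol and +1.3 kcal/mol; this step lies inside that span. The barrier at B3LYP/def2-SVP with the class's median added came within 0.8 kcal/mol of the barrier at B3LYP-D3(BJ)/def2-SVP in eight of ten or more of these steps: allow for as much on a next step of the class. For this step too the sum came within the allowance: 12.0 kcal/mol, 0.3 kcal/mol from its barrier at B3LYP-D3(BJ)/def2-SVP.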